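What the forecaster had: the two structures, the list of bonds that change, the level, the medium and the question. What it lacked: every number of the calculation. Its view, like mine in these notes, starts from this drawing: `CC/[C:4](=[N:8]\c1ccoc1)[N:9](C)[C:6](C)=O>>CC/[C:4]([N:8](c1ccoc1)[C:6](C)=O)=[N:9]\C`.

The step drawn here, read from left to right, is a 1,3-shift of an acyl group between the two nitrogens of an amidine.

Reading the left side first. C4 carries the ethyl group and is double-bonded to N8, and N8 bears the furan ring. N9 is single-bonded to C4 and carries a methyl group and the acetyl group, whose carbonyl carbon is C6. On the right side C6 is bonded to N8, and N9 keeps its methyl group. So C6-N8 forms and C6-N9 breaks in the same step. C4-N8 drops to a single bond, and N9-C4 rises to a double bond. The furan ring, the ethyl group and the two methyl groups stay as drawn.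

From these structures alone, the forecaster expected C6 to be held between the two nitrogens at the transition state. It reasoned that the lone pair on N8 would be well placed to attack C6. It thought that the furan ring would delocalize part of that lone pair and leave N8 a somewhat poorer nucleophile than a methyl-bearing nitrogen. That should raise the barrier. The forecaster reasoned that the push of electrons from N9 toward C4 would help C6 leave N9 as the new bond formed. The loss of amide conjugation at the transition state should add to the barrier as well. The forecaster judged the height of the barrier from these items taken together.

On the position of the transition state, the forecaster reasoned that the product would again be an amidine bearing an acyl group, with the same kinds of bonds redistributed. It concluded that the transition state should lie near the middle of the path. It expected both bonds to C6 to be of similar length and stretched well beyond a normal amide bond. It expected the forming bond C6-N8 to be marginally longer than the breaking bond C6-N9.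

Now to the calculation. Here the level is ωB97M-V/def2-TZVP//B3LYP-D3(BJ)/def2-SVP in the gas phase, energies are told in electronic energy with zero-point energy and a barrier is measured from the minimum at the reactant end of the path, save where something else is named.

How high is the step? The climb comes out as a barrier of 28.9 kcal/mol at ωB97M-V/def2-TZVP//B3LYP-D3(BJ)/def2-SVP in the gas phase, in electronic energy with zero-point energy, above the minimum at the reactant end of the path. The blind forecast of 31.0 kcal/mol for the barrier in electronic energy with zero-point energy above the minimum at the reactant end of the path at ωB97M-V/def2-TZVP//B3LYP-D3(BJ)/def2-SVP in the gas phase was 2.1 kcal/mol too high. For the ends themselves, the calculation has a reaction energy of 2.4 kcal/mol at ωB97M-V/def2-TZVP//B3LYP-D3(BJ)/def2-SVP in the gas phase, in electronic energy with zero-point energy, between the minima at the two ends of the path.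

Next, the two bonds to C6. The optimised reactant has C6-N9 measuring 1.41 Å at the reactant end of the path, and the computed product has C6-N8 measuring 1.40 Å at the product end of the path. Those two values are the anchors for reading the saddle point.

On the forming side, the saddle point has C6-N8 measuring 1.69 Å at the transition state. The forecast of 1.93 Å for C6-N8 was 0.24 Å too long. On the breaking side, the same structure has C6-N9 measuring 1.78 Å. The forecast of 1.88 Å for C6-N9 was 0.10 Å too long, which counts as a hit. Side by side, C6-N8 at the transition state, 1.69 Å, is shorter than C6-N9, 1.78 Å. The forecast that C6-N8 would be marginally the longer of the two does not hold.

Bond orders and charges come next. Charges are IAO charges and bond orders are Wiberg bond orders in the IAO basis, at B3LYP-D3(BJ)/def2-SVP. The two bonds to C6 show a bond order of 0.61 for C6-N8 at the transition state and a bond order of 0.52 for C6-N9. The amidine frame at C4 shows a bond order of 1.48 for N9-C4 and a bond order of 1.34 for C4-N8.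

Charges now, each traced from the start of the path to the saddle point. The furan-bearing nitrogen shows -0.30 e on N8 at the reactant end of the path, then -0.21 e on N8 at the transition state. The methyl-bearing nitrogen shows -0.18 e on N9 at the reactant end of the path, then -0.25 e on N9 at the transition state. The acyl carbon shows 0.43 e on C6 at the reactant end of the path, then 0.45 e on C6 at the transition state.

Last question: how far along the path is the saddle point? C6-N8 stands at 54% of its change in bond order, and C6-N9 stands at 54% of its change in bond order. C6-N8 and C6-N9 are about equally far along at the transition state. The two forming and breaking bonds have made 54% of their change in bond order on average at the transition state, with a synchronicity of 1.00 at the transition state. The blind forecast that the transition state would be central holds: this is a central transition state.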